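The step is drawn as `COC[S-:4].C[S:6][S:2]c1ccc(Br)cc1>>COC[S:4][S:2]c1ccc(Br)cc1.C[S-:6]`. On the left, S4 carries the formal negative charge and is bonded to a methylene carbon that also bears a methoxy group, whose oxygen stands one carbon away from S4. S2 and S6 are bonded to each other. A methyl group stands directly on S6, and a benzene ring with a bromine para to the sulfur stands directly on S2, so the two sulfurs of the starting bond differ in what they carry. On the right, S4 is bonded to S2, and S6 stands alone with its methyl group as the anion. The step drawn here, read from left to right, is a thiol-disulfide exchange, in which a thiolate attacks one sulfur of a disulfide and the other sulfur leaves as a thiolate. This calculation treats one thiolate anion and one disulfide in a continuum model of the solvent, with no explicit solvent molecule and with no thiol or added base. For the discussion below, partner A is `COC[S-:4]`, which bears S4, and partner B is `C[S:6][S:2]c1ccc(Br)cc1`, which bears S2 and S6.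

Two bonds change: S4-S2 forms and S2-S6 breaks. The drawn structures name these bonds and stop there. They leave open what the three sulfurs look like at the saddle point, how the electrons are shared out on the way there, and what the passage costs.

Does the incoming sulfur approach S2 in line with S6? The calculation locates a saddle point with a single imaginary frequency of 97i cm-1 and an angle S4-S2-S6 of 178° at the transition state. Which of the two contacts is the shorter there? S4-S2 at the transition state, 2.46 Å, is shorter than S2-S6, 2.54 Å. For reference, the path has an S2-S6 distance of 2.11 Å at the reactant end of the path and an S4-S2 distance of 2.15 Å at the product end of the path.

To follow the two bonds by a second measure, note that by bond order is meant the Wiberg bond order in the IAO basis, by charge the IAO charge, at B3LYP-D3(BJ)/ma-def2-SVP (with p functions on hydrogen). How far has each one come? S4-S2 stands at 57% of its change in bond order at the transition state, and S2-S6 stands at 60% of its change in bond order. Read this way, S2-S6 and S4-S2 are about equally far along at the transition state, and the transition state is central.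

Which partner gives up electrons on the way to that point? Partner A has given up 0.57 e of charge at the transition state, and partner B has taken up 0.57 e of charge at the transition state. Where does the charge go? S4 has a charge of -0.87 e on S4 at the reactant end of the path and a charge of -0.39 e on S4 at the transition state. At the other end of the sulfur chain, S6 has a charge of -0.01 e on S6 at the reactant end of the path and a charge of -0.44 e on S6 at the transition state.

The energies come next, and unless the sentence names something else, read every energy as electronic energy at ωB97M-V/def2-TZVP on geometries from B3LYP-D3(BJ)/ma-def2-SVP (with p functions on hydrogen) in a conductor-like polarizable continuum model of water and every barrier as measured from the separated molecules; the geometries were optimised in that medium too. On the orbital side, the gap from the HOMO of partner A to the LUMO of partner B at B3LYP-D3(BJ)/ma-def2-SVP (with p functions on hydrogen), 3.3 eV, is smaller than the gap from the HOMO of partner B to the LUMO of partner A at B3LYP-D3(BJ)/ma-def2-SVP (with p functions on hydrogen), 7.2 eV. What does it cost to bend each partner into its shape at the saddle point? The electronic distortion energy of partner B at B3LYP-D3(BJ)/ma-def2-SVP (with p functions on hydrogen) in a conductor-like polarizable continuum model of water, 16.8 kcal/mol, is larger than that of partner A, 0.6 kcal/mol. Against this cost stands an electronic interaction energy of -19.0 kcal/mol between the two distorted partners at the transition state at B3LYP-D3(BJ)/ma-def2-SVP (with p functions on hydrogen) in a conductor-like polarizable continuum model of water.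

How high is the passage, then, from the separated partners? The calculation arrives at a barrier of 7.3 kcal/mol at ωB97M-V/def2-TZVP//B3LYP-D3(BJ)/ma-def2-SVP (with p functions on hydrogen) in a conductor-like polarizable continuum model of water, in electronic energy, above the separated molecules. And where does the step end, once the new pair has separated? The two sides are linked by a 2.4 kcal/mol reaction energy at ωB97M-V/def2-TZVP//B3LYP-D3(BJ)/ma-def2-SVP (with p functions on hydrogen) in a conductor-like polarizable continuum model of water, in electronic energy, between the separate, relaxed molecules of the two sides.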